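`CCO[C:8]1=[C:2](C(=O)OC)[C@@H:9]2CC[C@H:6]1[C:4]2=[O:3]`

The reactant is a bridged bicyclic ketone: its carbonyl carbon C4, with the oxygen O3, forms a one-atom bridge between the ring carbons C9 and C6. C9 bears one hydrogen and is bonded to C2, which carries the methyl ester group. C6 also bears one hydrogen and is bonded to C8, which carries the ethoxy group. C2 and C8 are joined by the double bond of the ring, and two methylene groups link C9 to C6. The two bonds to the bridge differ in their neighbours: C9-C4 has the ester-bearing carbon next to it, and C6-C4 has the ethoxy-bearing carbon next to it.

The reaction as drawn is `CCO[C:8]1=[C:2](C(=O)OC)[C@@H:9]2CC[C@H:6]1[C:4]2=[O:3]>>CCO[C:8]1=[CH:6]CC[CH:9]=[C:2]1C(=O)OC.[C-:4]#[O+:3]`. The step drawn here, read from left to right, is a cheletropic loss of carbon monoxide from a cyclic ketone to a diene. Two bonds break, C9-C4 and C6-C4, and C4 leaves with O3 as carbon monoxide. In the drawn diene, C9-C2 rises to a double bond, C8-C6 rises to a double bond and C2-C8 drops to a single bond, while the ester group stays on C2 and the ethoxy group stays on C8. C4-O3 is drawn double in the ketone and triple in carbon monoxide. The six-membered carbocycle of the reactant survives in the diene.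

Here the level is B3LYP-D3(BJ)/def2-SVP in the gas phase, energies are told in electronic energy and a barrier is measured from the minimum at the reactant end of the path, save where something else is named. Bond orders are Wiberg bond orders in the IAO basis and charges are IAO charges. Open, from the drawing alone, are the position of the transition state, its height and how far the two breaking bonds have come there. The atoms to watch along the path are C4 and its two neighbours, C9 and C6. 27% into the stretch of the path in which the bonds change, the electronic energy at B3LYP-D3(BJ)/def2-SVP in the gas phase stands at 26.2 kcal/mol above the minimum at the reactant end of the path; C9-C4 is 1.77 Å long (bond order 0.76), C6-C4 is 1.95 Å long (0.61). Where does the transition state lie? The transition state is reached at 50% of the stretch of the path in which the bonds change. How high does it stand? The climb comes out as a 36.3 kcal/mol barrier at B3LYP-D3(BJ)/def2-SVP in the gas phase, in electronic energy, above the minimum at the reactant end of the path. Beside it stands a 39.7 kcal/mol barrier at ωB97M-V/def2-TZVP//B3LYP-D3(BJ)/def2-SVP in the gas phase, in electronic energy, above the minimum at the reactant end of the path. How far have the two breaking bonds come at this point? Early or late is judged here by the bond orders: on average the two breaking bonds have come 58% of their way at the transition state (early under 40%, late over 60%), which makes it central; the place on the way, in per cent of the stretch, is a second measure. Along the path the bonds change in one stage.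

Then the same atoms, C9, C6 and C4, come up once more, on the way toward the diene. 98% into the stretch of the path in which the bonds change, the electronic energy at B3LYP-D3(BJ)/def2-SVP in the gas phase stands at 21.9 kcal/mol above the minimum at the reactant end of the path; C9-C4 is 2.62 Å long (bond order 0.05), C6-C4 is 2.67 Å long (0.06). The point at 98% of that stretch is not the path's end: its energy stands 11.7 kcal/mol above the minimum at the product end of the path. The calculation gives a reaction energy of 10.2 kcal/mol at B3LYP-D3(BJ)/def2-SVP in the gas phase, in electronic energy, between the minima at the two ends of the path.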